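A: The forecaster had the two drawn structures, the list of bonds that change, the level and the medium. It had no energy, no distance and no bond order from any calculation.

B: Then let us begin where it began. What do the structures say?

A: The reactant is `C/C=C(\C)C#CN`, an alkene joined to an alkyne that carries an amino group at its outer end. The product is `CC1=C([C-]=[NH2+])C1C`. With labels the step reads `C/[CH:7]=[C:9](\C)[C:4]#[C:3][NH2:1]>>C[CH:7]1[C:4]([C-:3]=[NH2+:1])=[C:9]1C`. C7-C4 forms, and that closes a ring of three atoms, C7, C9 and C4.

B: And the formal charges?

A: In the product as drawn, C3 bears a minus and N1 a plus. The reactant is drawn with no formal charge.

B: How did the forecaster get from there to its guesses?

A: The forecaster reasoned that a three-membered ring with a double bond inside would be costly to build. It argued that separating charge in the gas phase, with nothing around to steady it, should add to that cost. To the forecaster the amino group was the one feature that would make the step conceivable. It mistakenly pictured the nitrogen lone pair sharing the negative charge that would develop on the neighbouring carbon; in fact the lone pair donates into an empty orbital on that carbon, which is what puts the formal minus there.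

B: So a demanding product. What did it infer for the saddle point?

A: The forecaster concluded that the transition state should look like the product, with the new bond already far along. It expected the alkyne to be bent severely by that point. From the same reasoning it expected a large barrier.

B: Now the calculation. Geometry before energy, please.

A: The calculation gives a C7-C4 distance of 1.85 Å at the transition state, and the path ends with a C7-C4 distance of 1.54 Å at the product end of the path.

B: A distance alone tells me little about bonding. What is the measure?

A: For what comes next, the charges are IAO charges and the bond orders are of Wiberg's kind, in the IAO basis, at B3LYP-D3(BJ)/def2-SVP. The saddle point shows C7-C4 with a bond order of 0.53 at the transition state, and C7-C4 has covered 60% of the way to its product bond order.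

B: What of the other four bonds?

A: The calculation finds N1-C3 with a bond order of 1.41 and C4-C3 with a bond order of 1.75. In the ring it finds C9-C4 with a bond order of 1.44 and C9-C7 with a bond order of 1.23. As for the course of the path, along the path the bonds change in one stage.

B: Do the two carbons that join carry charge?

A: The calculation puts a charge of -0.15 e on C7 at the reactant end of the path and a charge of -0.05 e on C7 at the transition state. On its partner it puts a charge of -0.12 e on C4 at the reactant end of the path and a charge of -0.07 e on C4 at the transition state.

B: Then the energies. State the convention.

A: Throughout, barriers are counted from the minimum at the reactant end of the path; unless something else is named they are given in electronic energy, in the gas phase, at M06-2X/def2-TZVP//B3LYP-D3(BJ)/def2-SVP. The calculation gives a barrier of 50.1 kcal/mol in electronic energy above the minimum at the reactant end of the path at M06-2X/def2-TZVP//B3LYP-D3(BJ)/def2-SVP in the gas phase. Across the whole step it gives a reaction energy of 39.7 kcal/mol in electronic energy between the minima at the two ends of the path at M06-2X/def2-TZVP//B3LYP-D3(BJ)/def2-SVP in the gas phase.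

B: How do the other levels treat the same geometry?

A: On this one geometry the barrier in electronic energy above the minimum at the reactant end of the path in the gas phase comes to 46.5 kcal/mol at B3LYP-D3(BJ)/def2-SVP, 48.7 kcal/mol at ωB97M-V/def2-TZVP and 50.1 kcal/mol at M06-2X/def2-TZVP.

B: Item by item, then. The new bond?

A: On the distance: the blind forecast of 1.95 Å for C7-C4 at the transition state came out 0.10 Å too long, which counts as a hit.

B: The place of the saddle point along the path?

A: On that: the blind forecast that the transition state would be late does not hold: the transition state is central.

B: And the height?

A: On the barrier: the blind forecast of 45.0 kcal/mol for the barrier in electronic energy above the minimum at the reactant end of the path at M06-2X/def2-TZVP//B3LYP-D3(BJ)/def2-SVP in the gas phase came out 5.1 kcal/mol too low.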